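How high is the barrier of this step, and how far does that figure depend on the kind of calculation behind it?

Let us begin with the drawing, and with what stands on the atoms that react: `O=[c:1]1[o:2][c:9](-c2ccc(-c3ccccc3F)o2)[n:6][s:4]1>>O=[C:1]=[O:2].Fc1ccccc1-c1ccc([C:9]#[N+:6][S-:4])o1`. As drawn, from left to right, this step is a loss of carbon dioxide from a 1,3,4-oxathiazol-2-one to a nitrile sulfide.

The reactant is built on a five-membered ring that runs C1, O2, C9, N6, S4 and back to C1. C1 is a carbonyl carbon: it carries an oxygen outside the ring and has O2 and S4 as its ring neighbours. C9 stands between O2 and N6, and its one substituent is a furan ring, joined through the carbon next to the furan oxygen. That furan is a five-membered ring as well. Its other carbon next to the oxygen bears a phenyl group, which has a fluorine on the carbon beside the point of attachment. N6 and S4 carry no substituent; they are joined to each other in the ring, and the drawing keeps that link on both sides of the arrow.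

Two bonds break: C9-O2 breaks and S4-C1 breaks. These two cuts open the ring in two places and divide it into two fragments, one holding C1 and O2, the other holding C9, N6 and S4. C1-O2 rises to a double bond, and C1 now bears two doubly bonded oxygens in a free molecule of carbon dioxide. C9-N6 is drawn as a triple bond in the other product, where N6 has a formal positive charge and S4, now a terminal atom bound to nitrogen alone, has a formal negative charge.

Gas phase, electronic energies, barriers from the reactant at its lowest located minimum; the geometries come from B3LYP-D3(BJ)/def2-SVP. The barrier of this step: 35.1 kcal/mol at B3LYP-D3(BJ)/def2-SVP; 34.8 kcal/mol at B3LYP-D3(BJ)/def2-TZVP; the move, -0.3 kcal/mol. The class's own record, 170 steps computed alike: a median move of -0.6 kcal/mol, eight of ten from -1.0 kcal/mol to -0.3 kcal/mol: this step lies at the upper edge of that span. A next step of this class computed alike: its barrier at B3LYP-D3(BJ)/def2-SVP plus the class's median, give or take 0.4 kcal/mol, is what to expect at B3LYP-D3(BJ)/def2-TZVP: it held in eight of ten or more of these steps. On this step itself 35.1 kcal/mol with the median added gives 34.5 kcal/mol, 0.3 kcal/mol from the 34.8 kcal/mol at B3LYP-D3(BJ)/def2-TZVP: within that allowance; without the median added the miss is 0.3 kcal/mol; this step is itself among the 170 steps counted. With the geometries unchanged, a better level, ωB97M-V/def2-TZVP, gives this step a barrier of 43.4 kcal/mol.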